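Here is the step as drawn: `c1[c:3](c(=O)c2c(cc(Cl)cc2)o1)[CH2:7]SC(N1CCCC1)=S.C1(c2ccccc2C(=O)[N:9]1[O:6])=O>>c12oc[c:3]([CH:7]SC(N3CCCC3)=S)c(c2ccc(c1)Cl)=O.[OH:6][N:9]1C(c2ccccc2C1=O)=O`. The forecaster reasoned that the electrophilic oxygen radical of the phthalimide oxyl should remove one hydrogen from C7. The forecaster was given the structures, the changing bonds, the method and the questions, but no number. Read left to right, the step is a hydrogen atom transfer to the phthalimide N-oxyl radical.

I read the drawing next. C7 is the methylene carbon between C3 and a sulfur atom. O6 is the radical oxygen on N9. C7-H7 breaks and H7-O6 forms. I commit to that reading.

Now the barrier, as the forecaster pictured it. The forecaster reasoned that a sulfur lone pair should stabilise the new radical at C7. It reasoned that the radical could also spread into the ring double bond and, mistakenly, toward the carbonyl group, which is only cross-conjugated because it sits on C3, the middle carbon of the allyl unit. Polar effects should also help the transition state through partial charge transfer to the oxyl. The forecaster judged this help moderate because the thiocarbonyl group and the ring system would withdraw electron density. The forecaster argued that such oxyl radicals should be intrinsically slow to take hydrogen even from activated carbon-hydrogen bonds. Loss of nitroxyl-type delocalisation would carry a cost. From these points the forecaster inferred a single figure for the barrier.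

Then the lengths. The transition state should be nearly symmetric in bond stretching. The forecaster reasoned that the forming oxygen-hydrogen bond should be the shorter of the pair because oxygen-hydrogen bonds would be inherently shorter than carbon-hydrogen bonds at comparable bond order.

I turn to the calculation now. Numbers mean gas-phase electronic energy, measured from the complex of both partners. Both energies and geometries are those of a neural network potential, OrbMol v2. The potential approximates ωB97M-V with def2-TZVPD. The electronic energies were corrected by a small network taught on like steps at the potential's target DFT level.

How high is the step? The calculation yields a 24.7 kcal/mol barrier. The blind forecast of 10.5 kcal/mol for the barrier proved 14.2 kcal/mol too low. Just one starting conformer and arrangement of the partners was followed.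

I write down the balance of the step as well: a reaction energy that comes to -1.0 kcal/mol between the path's two minima, where the products remain together as one complex.

Now the geometry. For the link to the ring I have C3-C7 measuring 1.50 Å at the path's reactant end, C3-C7 at 1.46 Å in the transition state and C3-C7 at 1.41 Å at the end of the path. On the oxyl side I have N9-O6 of length 1.25 Å at the reactant end, N9-O6 at 1.31 Å in the transition state and N9-O6 at 1.36 Å in the path's last minimum.

The breaking bond comes next. I read C7-H7 at 1.09 Å at the reactant end and C7-H7 at 1.31 Å at the transition state. The forecast of 1.28 Å for C7-H7 came out 0.03 Å too short.

Then the forming bond. I read H7-O6 at 0.98 Å at the path's product end and H7-O6 at 1.25 Å in the transition state. The guess of 1.22 Å for H7-O6 ended up 0.03 Å too short. Zero-point energy is not part of the electronic energies, and a hydrogen moves in this step. Not drawn is a hydrogen bond at the end, from the former H7 to a sulfur (three bonds from C7).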